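`C[SiH:6](C)[CH2:8]/[CH:9]=[CH:2]/[N+](=O)[O-]>>C[SiH:6](C)[C@H:2]([N+](=O)[O-])[CH:9]=[CH2:8]`

`CC(C)(C)/[CH:2]=[CH:9]/[CH2:8][SiH:6](C)C>>CC(C)(C)[C@H:2]([SiH:6](C)C)[CH:9]=[CH2:8]`

The two reactions shown share their class: either one, taken from left to right as drawn, is a 1,3-silyl shift of an allylsilane.

Same in both: a three-carbon chain C8, C9, C2, and a silicon, Si6, carrying two methyl groups and one hydrogen. On the left-hand side of each reaction, Si6 is bonded to C8, a methylene carbon, and the double bond lies between C9 and C2. On the right-hand side, Si6 is bonded to C2, and C8 is the terminal methylene of a vinyl group joined to C2 through C9. For both reactions: the Si6-C2 bond forms and the Si6-C8 bond breaks. C8-C9 rises to a double bond, and C9-C2 drops to a single bond.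

The one group that differs is on C2, an atom whose bonds change. The nitro member has a nitro group there, bonded through its nitrogen. The tert-butyl member has a tert-butyl group there, bonded through its central carbon. On the left-hand side, this group is on an alkene carbon, two bonds along the chain from C8, the carbon that holds silicon. On the right-hand side, it shares C2 with Si6, and C2 is a saturated carbon with one hydrogen.

Neither kind of energy has structures of its own: structures and harmonic frequencies are those of B3LYP-D3(BJ)/def2-SVP; the level B3LYP-D3(BJ)/def2-SVP and the gas phase are common to the four reaction energies; right-hand side less left-hand side, taken between the reactant and the product, each at its lowest located minimum: that is either member's reaction energy; which member has the lower, that is the more negative, reaction energy is said only for differences above 1.0 kcal/mol; a molecule's zero-point-corrected energy takes in, beside the electronic energy, the energy that its harmonic vibrations keep at absolute zero.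

The nitro member has a reaction energy of 2.3 kcal/mol in electronic energy, the tert-butyl member one of 4.2 kcal/mol: a difference of 1.9 kcal/mol, and the nitro member lies lower.

In the zero-point-corrected energy the nitro member shows a reaction energy of 2.3 kcal/mol, the tert-butyl member one of 4.5 kcal/mol; the difference comes to 2.2 kcal/mol, and the lower value belongs to the nitro member.

The difference, the tert-butyl member's reaction energy less the nitro member's, is itself a reaction energy: that of a formal exchange, the tert-butyl member's reaction run forwards and the nitro member's run backwards.

Between electronic energy and the zero-point-corrected energy the shifts in reaction energy are 0.0 kcal/mol for the nitro member, +0.3 kcal/mol for the tert-butyl member; the difference between the two changes by 0.3 kcal/mol, from +1.9 kcal/mol to +2.2 kcal/mol.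

For this class the count runs over 241 pairs, which draw on 183 reactions: one reaction energy shifts by 0.2 kcal/mol and a pair's difference by 0.2 kcal/mol (median sizes); in eight pairs out of ten the difference changes by 0.3 kcal/mol at most; a lower member can be named in electronic energy in 133 pairs: in the zero-point-corrected energy the same member is lower in 120, the other in none, and the call is too close in 13; that count includes this pair.

Given a further pair from this class, take the difference in the zero-point-corrected energy to be its value in electronic energy: within 0.3 kcal/mol of that value eight times out of ten; the lower member stays the lower in 120 of 133 pairs that can be ranked; in this class one reaction energy alone shifts no more than a difference changes: 0.2 kcal/mol against 0.2 kcal/mol in the median; the counts compare one setting with the other and give no verdict on the harmonic treatment.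

The rule, applied to this pair, misses by 0.3 kcal/mol, within the 0.3 kcal/mol allowed; and the nitro member keeps the lower reaction energy from electronic energy to the zero-point-corrected energy.

How often such an estimate holds was counted on some computed cases of the class; for further cases it may hold less often.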